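The ring of atoms in which the bonds change stands in the reactant of this reaction: `C[C:1]1(C)[NH:3][CH:5](O)[CH2:9]1>>C[C:1](C)=[NH:3].O[CH:5]=[CH2:9]`. The steps classed with this one are steps that start from one molecule, taken from two public data sets and computed anew; they share one pattern of bonds with it: a carbon-carbon bond breaks, a carbon-nitrogen bond breaks, a carbon-carbon single bond becomes a double bond and a carbon-nitrogen single bond becomes a double bond. Of a structure only the changing bonds, and which of them have an atom in common, decide on membership; 9 non-hydrogen atoms is the largest member's size.

What is the reactant? It is `C[C:1]1(C)[CH2:9][CH:5](O)[NH:3]1`, a saturated ring of four atoms, three carbons and one nitrogen, labelled C1, N3, C5 and C9.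

What sits on that ring? C1 bears two methyl groups. N3 bears one hydrogen. C5 bears one hydrogen and a hydroxyl group, and C9 is a methylene group lying between C5 and C1.

Which bonds are lost? C1-C9 breaks and C5-N3 breaks. These two bonds share no atom and stand across the ring from each other. Their loss cuts the ring into two fragments of two atoms each: C1 with N3, and C5 with C9.

How do the reacting atoms stand at the saddle point? There C1, N3, C5 and C9 form a ring of four atoms.

What is new in the products? C1-N3 rises to a double bond in the imine `C[C:1](C)=[NH:3]`, where C1 bears the two methyl groups and N3 one hydrogen. C5-C9 rises to a double bond in the enol `[CH2:9]=[CH:5]O`, where C5 bears the hydroxyl group and one hydrogen, and C9 two hydrogens.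

Both barriers count from the minimum at the reactant end of the path, at B3LYP-D3(BJ)/def2-SVP, with geometries and harmonic frequencies of that level, as an ideal gas at 298.15 K and 1 atm; in this class one molecule passes through the saddle point. A Gibbs free energy of activation adds to the electronic barrier the changes in zero-point energy, thermal enthalpy and, times minus the temperature, entropy. In free energy the barrier of this step reads 64.1 kcal/mol, in electronic energy 67.9 kcal/mol: they differ by the correction, -3.8 kcal/mol. A lone molecule gives up neither its translation nor much of its rotation on the way up, so the entropy term stays small: -0.8 kcal/mol. 77 steps of the class are counted: their median correction is -3.5 kcal/mol, and four of five run from -4.7 kcal/mol to -2.2 kcal/mol; this step's correction lies inside that range. On a further step of the class take 3.5 kcal/mol off the electronic barrier and keep a margin of 1.3 kcal/mol: that held in at least four of five counted steps. 67.9 kcal/mol less 3.5 kcal/mol leaves 64.4 kcal/mol; computed: 64.1 kcal/mol; the gap, 0.3 kcal/mol, lies inside the margin.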